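`Clc1ccc([N:8]=[N+:9]=[N-:1])cc1.C[C:6](C(=O)C(F)(F)F)=[CH2:2]`

Two bonds have to be made, N8-C6 and N1-C2, in the step `Clc1ccc([N:8]=[N+:9]=[N-:1])cc1.C[C:6](C(=O)C(F)(F)F)=[CH2:2]>>C[C@:6]1(C(=O)C(F)(F)F)[N:8](c2ccc(Cl)cc2)[N:9]=[N:1][CH2:2]1`. N8, the nitrogen bearing the chlorinated ring, must join C6, the alkene carbon bearing a methyl group and a carbonyl group with its trifluoromethyl group. N1, the terminal nitrogen of the azide, must join C2, the methylene end. C6-C2 drops to a single bond, and so does N8-N9. A ring of five atoms closes, holding N8, N9, N1, C2 and C6.

The step drawn here, read from left to right, is a 1,3-dipolar cycloaddition of an azide to an alkene.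

A sceptic hears "the barrier" of this step and asks three things at once. How high is it? High above what? And does the number stay put when the method changes while the structures stay the same? Nothing can be answered until the terms are fixed. As the convention for what comes, energies are given in electronic energy at ωB97M-V/def2-TZVP//B3LYP-D3(BJ)/def2-SVP in the gas phase and a barrier is counted from the separated molecules, unless something else is named.

So how high? This step has a barrier of 16.1 kcal/mol above the separated molecules, in electronic energy at ωB97M-V/def2-TZVP//B3LYP-D3(BJ)/def2-SVP in the gas phase.

Now the second question. The two molecules also have a minimum in which they lie together as a complex, and that minimum is a starting point of its own. Taken from there, the same saddle point stands at a barrier of 22.9 kcal/mol above the complex of the two partners, in electronic energy at ωB97M-V/def2-TZVP//B3LYP-D3(BJ)/def2-SVP in the gas phase. How far apart do the two starting points lie at the level of the geometries? Counted from the complex of the two partners the barrier in electronic energy at B3LYP-D3(BJ)/def2-SVP in the gas phase is 9.0 kcal/mol higher than counted from the separated molecules. The depth of the complex is no sharp number here: in a double-zeta basis close partners borrow each other's basis functions, and that lowers both the complex and the transition state by a few kcal/mol against the separated molecules.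

The third question leaves the structures alone and swaps the method for the energy. What does each method give on the same geometries? The barrier in electronic energy above the separated molecules in the gas phase, always with the saddle point and the minima on both sides as optimised at B3LYP-D3(BJ)/def2-SVP, comes to 9.0 kcal/mol at B3LYP-D3(BJ)/def2-SVP, 17.4 kcal/mol at B3LYP/6-31G(d), 13.3 kcal/mol at ωB97X-D/def2-SVP, 18.3 kcal/mol at ωB97X-D/def2-TZVP and 16.1 kcal/mol at ωB97M-V/def2-TZVP.

How far does each stand from the level that produced those geometries? Taking them in turn, with B3LYP-D3(BJ)/def2-SVP as the reference, B3LYP/6-31G(d)//B3LYP-D3(BJ)/def2-SVP gives a barrier, counted from the separated molecules, that is 8.4 kcal/mol higher, in electronic energy in the gas phase. Next in line, with B3LYP-D3(BJ)/def2-SVP as the reference, ωB97X-D/def2-SVP//B3LYP-D3(BJ)/def2-SVP gives a barrier, counted from the separated molecules, that is 4.3 kcal/mol higher, in electronic energy in the gas phase. The last of the three comparisons runs the same way: with B3LYP-D3(BJ)/def2-SVP as the reference, ωB97X-D/def2-TZVP//B3LYP-D3(BJ)/def2-SVP gives a barrier, counted from the separated molecules, that is 9.3 kcal/mol higher, in electronic energy in the gas phase.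

One thing remains to be known: where does the step lead, once the ring stands in `C[C@@]1(C(=O)C(F)(F)F)CN=NN1c1ccc(Cl)cc1`? The step has a reaction energy of -19.1 kcal/mol between the minima at the two ends of the path, in electronic energy at ωB97M-V/def2-TZVP//B3LYP-D3(BJ)/def2-SVP in the gas phase. The geometry's own level gives a reaction energy of -14.3 kcal/mol between the minima at the two ends of the path, in electronic energy at B3LYP-D3(BJ)/def2-SVP in the gas phase.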